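The bonds to be made and broken carry the atom labels of the reaction as drawn, `CCC(=O)[C:8](COC/[CH:3]=[CH:7]/[CH:9]=[CH2:2])=[CH2:5]>>CCC(=O)[C@@:8]12COC[C@H:3]1[CH:7]=[CH:9][CH2:2][CH2:5]2`. As drawn, from left to right, this step is an intramolecular Diels-Alder reaction. New on the product side are C2-C5 and C3-C8, two carbon-carbon single bonds, and no pair of atoms bonded in the reactant comes apart. C5-C8 drops to a single bond. C7-C3 and C2-C9 each drop to a single bond as well, and C9-C7 rises to a double bond, the one carbon-carbon double bond of the product. The reactant is an open-chain ether with two arms. One arm is a methylene joined to the diene C3, C7, C9, C2, and the other is a methylene joined to C8 of the double bond C5-C8. Besides that methylene and C5, C8 carries the carbonyl carbon of an ethyl ketone. C3 carries one hydrogen and the methylene of its arm, while C2 and C5 are methylene ends. The product is a fused bicyclic ether, in which a six-membered carbocycle shares one bond with a five-membered ring holding the oxygen. The shared bond is C3-C8. In the product C8 is bonded to four carbons, and C3 to three carbons and one hydrogen. By reaction energy is meant the difference between the reactant and the product, each at its lowest located minimum; the geometries come from B3LYP-D3(BJ)/def2-SVP and stay the same at both levels; all energies are electronic energies in the gas phase. For this step the calculation gives a reaction energy of -21.3 kcal/mol at B3LYP/def2-SVP and of -27.5 kcal/mol at B3LYP-D3(BJ)/def2-SVP: the reaction energy shifts by -6.2 kcal/mol. Among the 360 steps counted for this class, the shift has its median at -5.7 kcal/mol; -7.7 kcal/mol to -2.5 kcal/mol holds eight of ten; among those counted, this step lies inside that span. Given a further step of the class, its reaction energy at B3LYP/def2-SVP less 5.7 kcal/mol stands for the one at B3LYP-D3(BJ)/def2-SVP, give or take 3.2 kcal/mol (how far that span reaches from its median); the margin tells how well the one level can stand in for the other in this class, not how accurate either is. Applied to this step, the rule turns -21.3 kcal/mol into -27.0 kcal/mol (less 5.7 kcal/mol), where B3LYP-D3(BJ)/def2-SVP gives -27.5 kcal/mol; the two values lie 0.5 kcal/mol apart, inside the margin.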